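`FC(F)(F)[C:9]#[N+:3][O-:4].FC(F)(F)/[N:5]=[CH:7]/c1ccccc1>>FC(F)(F)[C:9]1=[N:3][O:4][C@H:7](c2ccccc2)[N:5]1C(F)(F)F`

`FC(F)(F)[C:9]#[N+:3][O-:4].N#CC/[N:5]=[CH:7]/c1ccccc1>>N#CC[N:5]1[C:9](C(F)(F)F)=[N:3][O:4][C@@H:7]1c1ccccc1`

The two reactions shown share their class: either one, taken from left to right as drawn, is a 1,3-dipolar cycloaddition of a nitrile oxide to an imine.

The two cases differ at one position, the substituent on N5 of the imine: a trifluoromethyl group in the trifluoromethyl member, a cyanomethyl group in the cyanomethyl member. On the left-hand side of each reaction stand two separate molecules: the nitrile oxide, with its C9-N3 triple bond and with O4 attached to N3, and the imine, with its N5-C7 double bond and a phenyl ring on C7. On the right-hand side stands one molecule, built on a five-membered ring that runs through C9, N3, O4, C7 and N5.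

The account of the bonds is the same for both members. The right-hand side has two bonds that the left-hand side lacks: C9-N5 forms, and O4-C7 forms. The drawing shows no bond broken. C9-N3 drops to a double bond, N5-C7 drops to a single bond, and the formal charges on N3 and O4 are gone.

The changed group stands directly on N5, an atom whose bonds change, on both sides of each reaction. In the trifluoromethyl member, the carbon carrying the three fluorines is bonded to N5. In the cyanomethyl member, a methylene carbon is bonded to N5, and the cyano group sits on that methylene carbon, one atom away from N5.

Reactants and products keep the structures optimised at B3LYP-D3(BJ)/def2-SVP, where their harmonic frequencies are computed as well; one definition serves both members: right-hand side less left-hand side, taken between the separate, relaxed molecules of the two sides; lower means further towards the negative; at 1.0 kcal/mol or less apart, two reaction energies are too close to call; neither the level nor the medium changes: each number is a reaction energy at B3LYP-D3(BJ)/def2-SVP in the gas phase; free energy is meant at 298.15 K, with each molecule as an ideal gas at 1 atm; both reactions join two molecules into one; the entropy lost with the free motion of two molecules enters only the free energy, with a plus sign.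

In electronic energy the reaction energy of the trifluoromethyl member is -34.5 kcal/mol and that of the cyanomethyl member -39.3 kcal/mol; the difference comes to 4.8 kcal/mol, and the lower value belongs to the cyanomethyl member.

In free energy the trifluoromethyl member shows a reaction energy of -16.9 kcal/mol, the cyanomethyl member one of -21.2 kcal/mol: a difference of 4.3 kcal/mol, and the cyanomethyl member lies lower.

The difference, the cyanomethyl member's reaction energy less the trifluoromethyl member's, is itself a reaction energy: that of a formal exchange, the cyanomethyl member's reaction run forwards and the trifluoromethyl member's run backwards.

As the kind of energy changes, the trifluoromethyl member's reaction energy shifts by +17.6 kcal/mol, the cyanomethyl member's by +18.1 kcal/mol; the difference was -4.8 kcal/mol and becomes -4.3 kcal/mol: a change of 0.5 kcal/mol.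

The count for this class covers 81 pairs built from 67 reactions: a reaction energy shifts by 17.3 kcal/mol in the median, a difference by 0.8 kcal/mol (sizes only); eight in ten differences change by 1.7 kcal/mol at most; for the 67 pairs that can be ranked in electronic energy, the ranking in free energy is the same in 58, reversed in none and too close to call in 9; the pairs counted for the class include this pair.

Given a further pair from this class, no correction is applied: the difference in electronic energy is taken over in free energy, and eight times out of ten that misses by 1.7 kcal/mol or less; the ranking is kept in 58 of 67 ranked pairs; one reaction energy alone shifts by 17.3 kcal/mol in the median, at least double the 0.8 kcal/mol of a difference; the counts compare one setting with the other and give no verdict on the harmonic treatment.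

Held against that rule, this pair's difference changes by 0.5 kcal/mol, within the rule's 1.7 kcal/mol; the cyanomethyl member stays the lower member, in electronic energy and in free energy.

How often such an estimate holds was counted on some computed cases of the class; for further cases it may hold less often.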